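`C=C[C:9]#[N+:6][O-:5].C/[CH:3]=[N:4]/c1ccc(Cl)cc1>>C=C[C:9]1=[N:6][O:5][C@H:3](C)[N:4]1c1ccc(Cl)cc1`

`C[C:9]#[N+:6][O-:5].C/[CH:3]=[N:4]/c1ccc(Cl)cc1>>C[C:9]1=[N:6][O:5][C@H:3](C)[N:4]1c1ccc(Cl)cc1`

The pair shown is made of two reactions of a single class: from left to right as drawn, a 1,3-dipolar cycloaddition of a nitrile oxide to an imine each time.

The single change between the two structures is one group: a vinyl group in the vinyl member, a methyl group in the methyl member. The left-hand side of each reaction holds two molecules. One is the nitrile oxide, with the chain C9, N6, O5, a triple bond between C9 and N6, a formal plus charge on N6 and a formal minus charge on O5. The other is the imine, the same molecule in both members: C3 carries a methyl group and a hydrogen and is double-bonded to N4, and N4 carries a para-chlorophenyl ring. The right-hand side of each reaction holds one molecule, built on a five-membered ring. In that ring C9 is bonded to N6 and N4, N6 to O5, O5 to C3, and C3 to N4. Two bonds form: C9-N4 and O5-C3. C9-N6 drops to a double bond, and N4-C3 drops to a single bond. The formal charges on N6 and O5 are gone on the right-hand side. The changed group stands directly on C9, on both sides, and C9 is an atom whose bonds change: on the left it carries the group and N6, on the right the group, N6 and N4.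

A reaction energy is, for both members, the difference between the separate, relaxed molecules of the two sides, left-hand side subtracted from right-hand side; the level B3LYP-D3(BJ)/def2-SVP and the gas phase are common to the four reaction energies; lower means more negative or less positive, and a lower member is named only where the two differ by more than 1.0 kcal/mol; reactants and products keep the structures optimised at B3LYP-D3(BJ)/def2-SVP, where their harmonic frequencies are computed as well; each free energy is that of ideal gases at 1 atm and 298.15 K; two molecules end as one in both reactions: translation and rotation are given up for vibration, a loss of entropy that the free energy counts and the electronic energy does not.

In electronic energy the reaction energy of the vinyl member is -38.8 kcal/mol and that of the methyl member -39.2 kcal/mol, 0.4 kcal/mol from each other: no lower member is named.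

For the reaction energy in free energy the calculation returns -20.6 kcal/mol for the vinyl member and -22.0 kcal/mol for the methyl member, so that the methyl member lies 1.4 kcal/mol lower.

Subtracting the vinyl member's reaction energy from the methyl member's gives the energy of a formal exchange: the methyl member's reaction forwards, the vinyl member's backwards.

From electronic energy to free energy, +18.2 kcal/mol is the shift of the vinyl member's reaction energy and +17.2 kcal/mol that of the methyl member's; the difference between the two changes by 1.0 kcal/mol, from -0.4 kcal/mol to -1.4 kcal/mol.

For this class the count runs over 79 pairs, which draw on 66 reactions: 0.8 kcal/mol is the median size of a difference's change, 17.2 kcal/mol that of a reaction energy's shift; in eight pairs out of ten the change is 1.9 kcal/mol or less; of 66 pairs with a lower member in electronic energy, that member is still the lower in free energy in 57, the other one in none, and the call is too close in 9; this pair was itself counted.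

If the pair is a new one of this class, carry the difference in electronic energy over unchanged; eight times out of ten the difference in free energy lies within 1.9 kcal/mol of that; in 57 of the 66 ranked pairs the lower member stays the same; single reaction energies are shifted at least twice as much, 17.2 kcal/mol against 0.8 kcal/mol in the median; the counts compare one setting with the other and give no verdict on the harmonic treatment.

This pair: a change of 1.0 kcal/mol in the difference, within the 1.9 kcal/mol that covers eight pairs in ten; in electronic energy no lower member can be named, while in free energy the methyl member lies lower.

How often such an estimate holds was counted on some computed cases of the class; for further cases it may hold less often.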